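`Fc1c(F)c(F)c([C:5]#[CH:6])c(F)c1F.C[S:9][OH:7]>>C[S@:9]([C:5](c1c(F)c(F)c(F)c(F)c1F)=[CH2:6])=[O:7]`

`FC(F)(F)[C:5]#[CH:6].C[S:9][OH:7]>>C[S@@:9]([C:5](C(F)(F)F)=[CH2:6])=[O:7]`

One class holds both reactions shown: taken from left to right as drawn, either one is a syn addition of a sulfenic acid to an alkyne over five centres, giving the vinyl sulfoxide.

The pentafluorophenyl member and the trifluoromethyl member share one left-hand partner, `C[S:9][OH:7]`: the sulfur S9 carries a methyl group and O7, and H7 sits on O7. The other left-hand partner in each case is a terminal alkyne, with C5 and C6 joined by a triple bond and one hydrogen already on C6. The right-hand side of each reaction is a single molecule, the vinyl sulfoxide. For a synthetic chemist, the useful check is what has been made and what is gone, and that list is the same for both members. Two bonds form: C5-S9, which ties the sulfur to the inner alkyne carbon, and C6-H7, which gives the end carbon a second hydrogen. One bond breaks: O7-H7. C6-C5 is drawn triple on the left-hand side and double on the right-hand side, and the sulfur-oxygen bond is drawn single on the left and double on the right. The one change between the members is the group on C5. In the pentafluorophenyl member it is a six-membered carbon ring with five fluorines; in the trifluoromethyl member it is one carbon with three fluorines. On both sides of each reaction, that group is bonded directly to C5, an atom whose bonds change. On the right-hand side it shares C5 with S9.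

A reaction energy is, for both members, the difference between the separate, relaxed molecules of the two sides, left-hand side subtracted from right-hand side; structures are not part of the comparison: reactants and products are the gas-phase ones in both media; the level B3LYP-D3(BJ)/def2-SVP and electronic energy are common to the four reaction energies; lower means further towards the negative; at 1.0 kcal/mol or less apart, two reaction energies are too close to call.

For the reaction energy in the gas phase the calculation returns -26.1 kcal/mol for the pentafluorophenyl member and -32.0 kcal/mol for the trifluoromethyl member; the trifluoromethyl member's reaction energy is the lower of the two, by 5.9 kcal/mol.

In a conductor-like polarizable continuum model of toluene, -25.6 kcal/mol is computed as the reaction energy of the pentafluorophenyl member, -31.3 kcal/mol as that of the trifluoromethyl member; the two differ by 5.7 kcal/mol, with the trifluoromethyl member the lower.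

The difference, the trifluoromethyl member's reaction energy less the pentafluorophenyl member's, is what a formal exchange would cost or give: the trifluoromethyl member's reaction forwards together with the pentafluorophenyl member's backwards.

From the gas phase to the conductor-like model of toluene, +0.5 kcal/mol is the shift of the pentafluorophenyl member's reaction energy and +0.7 kcal/mol that of the trifluoromethyl member's; the difference between the two changes by 0.2 kcal/mol, from -5.9 kcal/mol to -5.7 kcal/mol.

Within the class (217 counted pairs from 172 reactions), the median shift of a reaction energy is 0.5 kcal/mol in size, the median change of a difference 0.3 kcal/mol; eight in ten differences change by 0.5 kcal/mol or less; of 144 pairs with a lower member in the gas phase, that member is still the lower in the conductor-like model of toluene in 137, the other one in none, and the call is too close in 7; this pair was itself counted.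

On a further pair from this class, the difference in the gas phase is kept as the estimate in the conductor-like model of toluene, with 0.5 kcal/mol either way covering eight cases out of ten; in 137 of the 144 ranked pairs the lower member stays the same; single reaction energies are shifted more, but less than twice as much: 0.5 kcal/mol against 0.3 kcal/mol in the median; what is measured is the change of medium, not the error of the continuum model.

Carried over unchanged, this pair's difference would be off by 0.2 kcal/mol, within the 0.5 kcal/mol allowed; and the trifluoromethyl member keeps the lower reaction energy from the gas phase to the conductor-like model of toluene.

How often such an estimate holds was counted on some computed cases of the class; for further cases it may hold less often.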